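`Br/[CH:6]=[CH:5]/[CH:9]=[CH2:2].N#Cc1cccc([CH:3]=[O:1])c1`

Let us start with what is on the board. Bromine sits on C6, one end of the diene chain, and C2 at the other end is a plain methylene end. Between them stand C5 and C9. In the aldehyde, C3 carries the aryl ring and is doubly bonded to O1, and a cyano group stands meta on that ring. We write the step out in full: `Br/[CH:6]=[CH:5]/[CH:9]=[CH2:2].N#Cc1cccc([CH:3]=[O:1])c1>>N#Cc1cccc([C@@H:3]2[C@@H:6](Br)[CH:5]=[CH:9][CH2:2][O:1]2)c1`.

As drawn, from left to right, this step is a hetero-Diels-Alder reaction of a diene with a heterodienophile.

We read the changes off the drawing. Two bonds form, C6-C3 and C2-O1. C3-O1 drops to a single bond. C6-C5 and C9-C2 each drop to a single bond, and C5-C9 rises to a double bond. The product ring has six atoms, with O1 among them. The saddle point we follow is the exo one.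

How high should it stand? The forecaster reasoned that the aldehyde was a poor partner because its carbonyl pi bond was strong. The forecaster thought that the cyano group would help somewhat by lowering the acceptor orbital. It reasoned that the aryl ring would lose conjugation with the carbonyl as C3 pyramidalized. The forecaster thought this loss would cost energy. The forecaster expected the step to run downhill because two pi bonds would be traded for two sigma bonds. It reasoned that the gain would be smaller than with an all-carbon partner because of that strong carbonyl pi bond and the lost conjugation.

Let us fix our terms: here the level is ωB97M-V/def2-TZVP//B3LYP-D3(BJ)/def2-SVP in the gas phase, energies are told in electronic energy and a barrier is measured from the separated molecules, save where something else is named. For the saddle point, the calculation gives a barrier of 26.0 kcal/mol above the separated molecules, in electronic energy at ωB97M-V/def2-TZVP//B3LYP-D3(BJ)/def2-SVP in the gas phase. The blind forecast of 28.0 kcal/mol for the barrier in electronic energy above the separated molecules at ωB97M-V/def2-TZVP//B3LYP-D3(BJ)/def2-SVP in the gas phase was 2.0 kcal/mol too high, which counts as a hit.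

Next we ask where the count begins. The two partners can also start as a complex, the minimum at the reactant end of the path. Take that zero, and the same saddle point carries a barrier of 29.8 kcal/mol above the complex of the two partners, in electronic energy at ωB97M-V/def2-TZVP//B3LYP-D3(BJ)/def2-SVP in the gas phase.

Now we go to the level of the geometries themselves. Counted from the complex of the two partners the barrier in electronic energy at B3LYP-D3(BJ)/def2-SVP in the gas phase is 5.5 kcal/mol higher than counted from the separated molecules. The depth of the complex is no sharp number here: in a double-zeta basis close partners borrow each other's basis functions, and that lowers both the complex and the transition state by a few kcal/mol against the separated molecules.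

That settles the two zeros, and we return to the separated molecules. We keep the geometries and change only the level. On the geometries optimised at B3LYP-D3(BJ)/def2-SVP, the saddle point's and those of the minima on both sides, the barrier in electronic energy above the separated molecules in the gas phase comes to 20.0 kcal/mol at B3LYP-D3(BJ)/def2-SVP, 19.3 kcal/mol at B3LYP-D3(BJ)/6-31G(d), 18.3 kcal/mol at PBE0-D3(BJ)/def2-SVP, 21.0 kcal/mol at PBE0-D3(BJ)/def2-TZVP and 26.0 kcal/mol at ωB97M-V/def2-TZVP.

We take the changes one at a time. Step by step, in electronic energy in the gas phase, the change from B3LYP-D3(BJ)/def2-SVP to B3LYP-D3(BJ)/6-31G(d)//B3LYP-D3(BJ)/def2-SVP moves the barrier, counted from the separated molecules, by 0.7 kcal/mol: the two values count as about the same. Now we swap the functional. In electronic energy in the gas phase, the change from B3LYP-D3(BJ)/def2-SVP to PBE0-D3(BJ)/def2-SVP//B3LYP-D3(BJ)/def2-SVP lowers the barrier, counted from the separated molecules, by 1.7 kcal/mol. Now we keep that functional and enlarge the basis. Then in electronic energy in the gas phase, the change from B3LYP-D3(BJ)/def2-SVP to PBE0-D3(BJ)/def2-TZVP//B3LYP-D3(BJ)/def2-SVP moves the barrier, counted from the separated molecules, by 1.0 kcal/mol: the two values count as about the same.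

Last come the continuum models, two for each of two solvents. Going from the gas phase to a conductor-like polarizable continuum model of acetonitrile at B3LYP-D3(BJ)/def2-SVP, in electronic energy, raises the barrier, counted from the separated molecules, by 1.5 kcal/mol. Its partner model comes next: going from the gas phase to the SMD (solvation model based on density) continuum model of acetonitrile at B3LYP-D3(BJ)/def2-SVP, in electronic energy, raises the barrier, counted from the separated molecules, by 1.2 kcal/mol. We turn to the other solvent. Going from the gas phase to a conductor-like polarizable continuum model of toluene at B3LYP-D3(BJ)/def2-SVP, in electronic energy, moves the barrier, counted from the separated molecules, by 0.8 kcal/mol: the two values count as about the same. Then going from the gas phase to the SMD (solvation model based on density) continuum model of toluene at B3LYP-D3(BJ)/def2-SVP, in electronic energy, raises the barrier, counted from the separated molecules, by 1.1 kcal/mol.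

Now to where the step leads. The path closes with a reaction energy of -22.7 kcal/mol between the minima at the two ends of the path, in electronic energy at ωB97M-V/def2-TZVP//B3LYP-D3(BJ)/def2-SVP in the gas phase. The step also carries a reaction energy of -19.1 kcal/mol between the minima at the two ends of the path, in electronic energy at B3LYP-D3(BJ)/def2-SVP in the gas phase. The calculation then adds a reaction energy of -26.6 kcal/mol between the separate, relaxed molecules of the two sides, in electronic energy at ωB97M-V/def2-TZVP//B3LYP-D3(BJ)/def2-SVP in the gas phase. The blind forecast of -18.0 kcal/mol for the reaction energy in electronic energy between the separate, relaxed molecules of the two sides at ωB97M-V/def2-TZVP//B3LYP-D3(BJ)/def2-SVP in the gas phase was 8.6 kcal/mol too high.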